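`C[S@:9](=[O:6])[S:4][CH2:8]c1cccc(C#N)c1`

H8-O6 has to be made, and H8-C8 and S4-S9 have to be broken, in `C[S@:9](=[O:6])[S:4][CH2:8]c1cccc(C#N)c1>>C[S:9][OH:6].N#Cc1cccc([CH:8]=[S:4])c1`.

As drawn, from left to right, this step is a syn elimination of a thiosulfinate over five centres, giving a thiocarbonyl compound and a sulfenic acid.

What does the one reactant molecule, `C[S@:9](=[O:6])[S:4][CH2:8]c1cccc(C#N)c1`, carry at its reacting atoms? S9 is a stereocentre as drawn, and it bears a methyl group, a double bond to O6, and a single bond to S4. S4 links S9 to C8. C8 is a methylene carbon that bears H8, a second hydrogen and a benzene ring. That ring has a cyano group meta to C8.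

Which atoms make up the ring at the saddle point? H8, C8, S4, S9 and O6 are the reacting atoms, and there they form a ring of five atoms.

What is new in the two products? In the sulfenic acid `C[S:9][OH:6]`, S9-O6 drops to a single bond and O6 bears the former H8. In the thiocarbonyl compound `N#Cc1cccc([CH:8]=[S:4])c1`, C8-S4 rises to a double bond and C8 bears one hydrogen.

The two barriers told here count from the reactant at its lowest located minimum; in this class one molecule passes through the saddle point; all at B3LYP-D3(BJ)/def2-SVP in the gas phase, the geometries and harmonic frequencies too. No vibration is ever at rest; what all of them keep at absolute zero is the zero-point energy, and its change enters the barrier. This step's barrier goes from 15.0 kcal/mol in electronic energy to 11.3 kcal/mol with zero-point energy: by -3.7 kcal/mol. Counted over 32 of the class's steps, the correction has a median of -3.6 kcal/mol; the middle four fifths reach from -3.7 kcal/mol to -3.3 kcal/mol; the step told here lies at the lower end of that range. The rule to carry over: electronic barrier less 3.6 kcal/mol gives the barrier with zero-point energy, within 0.3 kcal/mol for at least four in five counted steps. For this step the median correction gives 11.4 kcal/mol, the computed barrier 11.3 kcal/mol: a gap of 0.1 kcal/mol, inside the margin. The def2-SVP basis is too small for the bonds of oxidised sulfur. This step's electronic barrier is better taken from ωB97M-V/def2-TZVP, which on the same geometries gives 25.0 kcal/mol.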